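Which groups sit on or next to the reacting atoms? The reaction as drawn is `Brc1ccc([C:1]#[N+:3][S-:4])cc1.C[C:6]#[C:2]Br>>C[c:6]1[c:1](-c2ccc(Br)cc2)[n:3][s:4][c:2]1Br`.

As drawn, from left to right, this step is a 1,3-dipolar cycloaddition of a nitrile sulfide to an alkyne.

What does the nitrile sulfide carry? In `[S-:4][N+:3]#[C:1]c1ccc(Br)cc1`, C1 bears a phenyl ring, and that ring has a bromine atom para to the ring carbon bonded to C1. C1 is triply bonded to N3, and N3 is singly bonded to S4. N3 bears the formal positive charge and S4 the formal negative charge. S4 is the end of this chain and carries no further substituent.

What does the alkyne carry? In `C[C:6]#[C:2]Br`, C6 and C2 are joined by the triple bond. C6 bears a methyl group and C2 bears a bromine atom. Neither alkyne carbon has a hydrogen atom.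

Which atoms are joined? C1-C6 forms as a new bond, linking the carbon with the bromophenyl group to the carbon with the methyl group. S4-C2 forms as a new bond, linking the sulfur atom to the carbon with the bromine atom. Two bonds form and none breaks.

What becomes of the two triple bonds? C1-N3 and C6-C2 each still link the same pair of atoms. With the bonds of the product written out as alternating, each of them is a double bond.

What is new in the product? The molecule `Cc1c(-c2ccc(Br)cc2)nsc1Br` holds a new five-membered ring.

Its members are C1, N3, S4, C2 and C6, and N3 and S4 now bear no formal charge.

Both barriers count from the separated molecules, at B3LYP-D3(BJ)/def2-SVP in the gas phase, with geometries and harmonic frequencies of that level; in this class two molecules meet at the saddle point.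

The energy that vibrations keep at absolute zero, the zero-point energy, differs between starting point and saddle point: that difference is added.

In electronic energy 11.0 kcal/mol, with zero-point energy 11.6 kcal/mol: this reaction's correction comes to +0.6 kcal/mol.

In the 337 reactions counted for this class the median correction is +0.5 kcal/mol, four in five from +0.3 kcal/mol to +0.8 kcal/mol.

Adding 0.5 kcal/mol to the electronic barrier of each of these reactions gave the one with zero-point energy to within 0.3 kcal/mol in at least four cases in five: the margin to keep.

This reaction's own sum, 11.5 kcal/mol, misses the computed 11.6 kcal/mol by 0.1 kcal/mol: inside the margin.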